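The question is how the four paths by which a cyclic dipole can add to an unsymmetrical alkene compare at their transition states.

The dipole `O=C1CC[N+:9](=[CH2:2])[N-:6]1` is a ring of five atoms. A carbonyl group sits next to N6, which bears the formal negative charge. N9, the middle atom, bears the formal positive charge and is joined by a double bond to the methylene carbon C2. The alkene `CC[C:5](C)=[CH2:4]` has two unlike ends: C4 is a bare methylene, while C5 carries a methyl and an ethyl group.

C2 and N6 must each find a partner on the alkene, and there the fork lies. In `O=C1CC[N+:9](=[CH2:2])[N-:6]1.CC[C:5](C)=[CH2:4]>>CC[C@:5]1(C)[N:6]2C(=O)CC[N:9]2[CH2:2][CH2:4]1` C2-C4 forms and N6-C5 forms; the substituted carbon ends up at nitrogen. In `O=C1CC[N+:9](=[CH2:2])[N-:6]1.CC[C:5](C)=[CH2:4]>>CC[C@:5]1(C)[CH2:2][N:9]2CCC(=O)[N:6]2[CH2:4]1` C2-C5 forms and N6-C4 forms; the substituted carbon ends up at carbon. Each of these two orientations has an endo and an exo path, named with methyl as the reference group: `O=C1CC[N+:9](=[CH2:2])[N-:6]1.CC[C:5](C)=[CH2:4]>>CC[C@@:5]1(C)[N:6]2C(=O)CC[N:9]2[CH2:2][CH2:4]1` is the exo substituted carbon at nitrogen path, `O=C1CC[N+:9](=[CH2:2])[N-:6]1.CC[C:5](C)=[CH2:4]>>CC[C@@:5]1(C)[CH2:2][N:9]2CCC(=O)[N:6]2[CH2:4]1` the exo substituted carbon at carbon path, and the two drawn earlier are their endo partners. Partners share their bonds; their products are drawn as mirror images, but the configuration drawn at C5 is arbitrary, as each path gives both enantiomers.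

Charges are IAO charges and bond orders are Wiberg bond orders in the IAO basis, at B3LYP-D3(BJ)/def2-SVP. In all four paths C2-N9 drops to a single bond and C4-C5 drops to a single bond. How far have the new bonds come at each transition state? How high is each barrier? Do endo and exo partners differ? Which quantities go with the barrier?

Start with the two paths that put the substituted carbon at nitrogen. On average the two forming bonds stand at 33% of their change in bond order at the transition state of the endo substituted carbon at nitrogen path, and on average the two forming bonds stand at 33% of their change in bond order at the transition state of the exo substituted carbon at nitrogen path. The two paths that put the substituted carbon at carbon come next: on average the two forming bonds stand at 37% of their change in bond order at the transition state of the endo substituted carbon at carbon path, and on average the two forming bonds stand at 37% of their change in bond order at the transition state of the exo substituted carbon at carbon path. The transition state is early in all four paths.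

How high are the barriers? What follows is electronic energy at ωB97M-V/def2-TZVP on geometries from B3LYP-D3(BJ)/def2-SVP in the gas phase, with each barrier counted from the separated molecules, wherever nothing else is named. In rising order of the barrier in electronic energy above the separated molecules at ωB97M-V/def2-TZVP//B3LYP-D3(BJ)/def2-SVP in the gas phase: the endo substituted carbon at nitrogen path, 8.8 kcal/mol, and the exo substituted carbon at nitrogen path, 8.8 kcal/mol, about the same; the endo substituted carbon at carbon path, 14.5 kcal/mol, and the exo substituted carbon at carbon path, 14.5 kcal/mol, about the same. Within the nitrogen pair, the barrier in electronic energy above the separated molecules at ωB97M-V/def2-TZVP//B3LYP-D3(BJ)/def2-SVP in the gas phase of the exo substituted carbon at nitrogen path and that of the endo substituted carbon at nitrogen path lie 0.0 kcal/mol apart, which counts as about the same. Of that pair, the exo substituted carbon at nitrogen path and the endo substituted carbon at nitrogen path lie too close to name a winner. Across the two orientations, the barrier in electronic energy above the separated molecules at ωB97M-V/def2-TZVP//B3LYP-D3(BJ)/def2-SVP in the gas phase of the endo substituted carbon at carbon path lies 5.7 kcal/mol above that of the exo substituted carbon at nitrogen path. The exo partner at carbon has its own gap: the barrier in electronic energy above the separated molecules at ωB97M-V/def2-TZVP//B3LYP-D3(BJ)/def2-SVP in the gas phase of the exo substituted carbon at carbon path lies 5.7 kcal/mol above that of the exo substituted carbon at nitrogen path. Over all four paths the calculation finds a range of 5.7 kcal/mol between the lowest and the highest value of the barrier in electronic energy above the separated molecules at ωB97M-V/def2-TZVP//B3LYP-D3(BJ)/def2-SVP in the gas phase in the series.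

What separates the transition states of the two orientations? One measure is how evenly the two new bonds develop. In rising order of the synchronicity at the transition state: the endo substituted carbon at nitrogen path, 0.72, and the exo substituted carbon at nitrogen path, 0.72, about the same; the endo substituted carbon at carbon path, 0.89, and the exo substituted carbon at carbon path, 0.89, about the same. At nitrogen, which new bond has come further? C2-C4 is further along than N6-C5 at the transition state of the endo substituted carbon at nitrogen path, and at the transition state of the exo substituted carbon at nitrogen path, N6-C5 is less advanced than C2-C4.

The charges come next, beginning with the atom that carries the formal negative charge in the dipole. In rising order of the charge on N6 at the transition state: the endo substituted carbon at nitrogen path, -0.33 e, and the exo substituted carbon at nitrogen path, -0.33 e, about the same; the endo substituted carbon at carbon path, -0.29 e, and the exo substituted carbon at carbon path, -0.29 e, about the same. The reacting carbons show C2 with a charge of -0.15 e at the transition state of the endo substituted carbon at nitrogen path, C4 with a charge of -0.32 e and C5 with a charge of 0.09 e. The same three carbons show C2 with a charge of -0.17 e at the transition state of the endo substituted carbon at carbon path, C5 with a charge of -0.01 e and C4 with a charge of -0.24 e.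

Does the charge on N6 go along with the barrier here?

Among the four paths, in every pair that differs in both, the lower barrier in electronic energy above the separated molecules at ωB97M-V/def2-TZVP//B3LYP-D3(BJ)/def2-SVP in the gas phase goes with the more negative charge on N6 at the transition state.

Now the reaction energies. In rising order of the reaction energy in electronic energy between the separate, relaxed molecules of the two sides at ωB97M-V/def2-TZVP//B3LYP-D3(BJ)/def2-SVP in the gas phase: the endo substituted carbon at nitrogen path, -47.0 kcal/mol, and the exo substituted carbon at nitrogen path, -47.0 kcal/mol, about the same; the endo substituted carbon at carbon path, -43.6 kcal/mol, and the exo substituted carbon at carbon path, -43.6 kcal/mol, about the same.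

Does the reaction energy go along with the barrier here?

Among the four paths, in every pair that differs in both, the lower barrier in electronic energy above the separated molecules at ωB97M-V/def2-TZVP//B3LYP-D3(BJ)/def2-SVP in the gas phase goes with the lower reaction energy between the separate, relaxed molecules of the two sides.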